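Question: for the addition of `C/C=C/[N+](=O)[O-]` to `Brc1ccoc1`, how does the computed barrier depend on the level at which the energy is evaluated?

Answer. Start with the labelled reaction, `Br[c:4]1[cH:8][cH:7]o[cH:9]1.C/[CH:5]=[CH:6]/[N+](=O)[O-]>>C[C@@H:5]1[C@@H:7]2O[C@@H:9]([C:4](Br)=[CH:8]2)[C@H:6]1[N+](=O)[O-]`. The first reactant, `Br[c:4]1[cH:8][cH:7]o[cH:9]1`, is a five-membered ring with one oxygen atom. C7 and C9 are the two ring carbons bonded to that oxygen, and each carries one hydrogen. C4 bears the bromine atom and is the neighbour of C9; C8 carries a hydrogen and is the neighbour of C7. In the second reactant, `C/[CH:5]=[CH:6]/[N+](=O)[O-]`, C5 bears the methyl group and C6 bears the nitro group.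

Reading across to the product `C[C@@H:5]1[C@@H:7]2O[C@@H:9]([C:4](Br)=[CH:8]2)[C@H:6]1[N+](=O)[O-]`, two new bonds appear. C7-C5 forms, which ties the methyl-bearing carbon to the ring carbon remote from bromine. C9-C6 forms, which ties the nitro-bearing carbon to the ring carbon next to the brominated C4. Within the old ring, C7-C8 drops to a single bond and C4-C9 drops to a single bond, while C8-C4 rises to a double bond that still carries the bromine. C5-C6 drops to a single bond. The oxygen atom ends as a bridge between C7 and C9. At the saddle point the reacting atoms form a ring of six atoms, and the approach is endo.

The saddle point and the minima on both sides were optimised at B3LYP-D3(BJ)/def2-SVP; each other level is a single point on those geometries. A convention is needed for what comes next: the level is B3LYP-D3(BJ)/def2-SVP in the gas phase and the energies are given in electronic energy, unless something else is named; a barrier is counted from the separated molecules.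

Two questions are open. What does the dispersion term contribute to the barrier? What does the change to PBE0-D3(BJ)/def2-TZVP do to it?

On the first question, the calculation finds that at B3LYP-D3(BJ)/def2-SVP, in electronic energy, the D3(BJ) dispersion term lowers the barrier, counted from the separated molecules, by 10.1 kcal/mol.

On the second question, in electronic energy in the gas phase, the change from B3LYP-D3(BJ)/def2-SVP to PBE0-D3(BJ)/def2-TZVP//B3LYP-D3(BJ)/def2-SVP moves the barrier, counted from the separated molecules, by 0.2 kcal/mol, which counts as about the same.

How high, then, is the barrier at each level? The comparison runs as follows: on the geometries optimised at B3LYP-D3(BJ)/def2-SVP, the saddle point's and those of the minima on both sides, the barrier in electronic energy above the separated molecules in the gas phase comes to 14.5 kcal/mol at B3LYP-D3(BJ)/def2-SVP, 24.6 kcal/mol at B3LYP/def2-SVP and 14.7 kcal/mol at PBE0-D3(BJ)/def2-TZVP.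

There remains the energy of the product side. At the geometry's own level the step has a -11.7 kcal/mol reaction energy in electronic energy between the separate, relaxed molecules of the two sides at B3LYP-D3(BJ)/def2-SVP in the gas phase. With the dispersion term left out, the result is a -2.0 kcal/mol reaction energy in electronic energy between the separate, relaxed molecules of the two sides at B3LYP/def2-SVP//B3LYP-D3(BJ)/def2-SVP in the gas phase. The third evaluation yields a -16.2 kcal/mol reaction energy in electronic energy between the separate, relaxed molecules of the two sides at PBE0-D3(BJ)/def2-TZVP//B3LYP-D3(BJ)/def2-SVP in the gas phase.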